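`c1ccc([N+:2](=[CH2:1])[O-:4])cc1.C[CH:9]=[CH2:5]`

The question is what exchanging the methyl group on C9 for a trifluoromethyl group does to the barrier and the transition state of this cycloaddition. The two reactions as drawn are `c1ccc([N+:2](=[CH2:1])[O-:4])cc1.C[CH:9]=[CH2:5]>>C[C@H:9]1[O:4][N:2](c2ccccc2)[CH2:1][CH2:5]1` for the methyl member and `c1ccc([N+:2](=[CH2:1])[O-:4])cc1.FC(F)(F)[CH:9]=[CH2:5]>>FC(F)(F)[C@@H:9]1[O:4][N:2](c2ccccc2)[CH2:1][CH2:5]1` for the trifluoromethyl member. In the nitrone, C1 is a methylene end, and N2, which stands between C1 and O4, bears the phenyl ring. In the alkene, C5 is a methylene end and C9 bears the group that varies. Two bonds form, C1-C5 and O4-C9, and a ring of five atoms closes. The double bonds C1-N2 and C5-C9 each drop to a single bond. The change sits directly on C9, an atom that gains a bond. Both members go through an exo transition state.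

From the structures one would expect the electronic difference to decide the matter. The forecaster reasoned that a nitrone would pair best with an alkene whose empty orbital lay low. It reasoned that a methyl group would raise the frontier orbitals of the alkene and leave the pairing poorly matched. A trifluoromethyl group should pull the empty orbital down and polarise the double bond. C5 would then be a good site for C1, and O4 would close onto C9. The forecaster expected the trifluoromethyl alkene to have the lower barrier of the pair by a moderate margin.

What follows is electronic energy at ωB97M-V/def2-TZVP on geometries from B3LYP-D3(BJ)/def2-SVP in the gas phase, with each barrier counted from the separated molecules, wherever nothing else is named. The direction of the effect: the blind forecast that the trifluoromethyl member would have the lower barrier holds: the barrier in electronic energy above the separated molecules at ωB97M-V/def2-TZVP//B3LYP-D3(BJ)/def2-SVP in the gas phase for the trifluoromethyl member, 6.4 kcal/mol, is lower than that for the methyl member, 8.2 kcal/mol. The blind forecast of 2.5 kcal/mol for the gap by which the trifluoromethyl member would lie below the other, both barriers taken in electronic energy above the separated molecules at ωB97M-V/def2-TZVP//B3LYP-D3(BJ)/def2-SVP in the gas phase, came out 0.7 kcal/mol too large, which counts as a hit. In the calculation, the barrier in electronic energy above the separated molecules at ωB97M-V/def2-TZVP//B3LYP-D3(BJ)/def2-SVP in the gas phase of the trifluoromethyl member lies 1.8 kcal/mol below that of the methyl member.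

Now the two transition states, one bond at a time. The varied group stands on C9. The bond to ask about next is O4-C9. O4-C9 at the transition state of the trifluoromethyl member, 2.20 Å, is shorter than that bond at the transition state of the methyl member, 2.24 Å. The other forming bond is C1-C5. The methyl member has 2.20 Å for C1-C5 and 2.24 Å for O4-C9 at the transition state of the methyl member, and the trifluoromethyl member has 2.17 Å for C1-C5 and 2.20 Å for O4-C9 at the transition state of the trifluoromethyl member.

Bond orders are Wiberg bond orders in the IAO basis, at B3LYP-D3(BJ)/def2-SVP. How far have the two forming bonds come, and how evenly? The two members are about the same in the C1-C5 distance, the mean share of their change in bond order that the two forming bonds have made and the synchronicity, all at the transition state. On the position along the path, the transition state is early in both members.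

The step ends in the ring `C[C@@H]1CCN(c2ccccc2)O1` for the methyl member and `FC(F)(F)[C@H]1CCN(c2ccccc2)O1` for the trifluoromethyl member. For these two ends, the reaction energy in electronic energy between the separate, relaxed molecules of the two sides at ωB97M-V/def2-TZVP//B3LYP-D3(BJ)/def2-SVP in the gas phase for the methyl member, -41.0 kcal/mol, and that for the trifluoromethyl member, -40.8 kcal/mol, are about the same. Finally, the barrier in electronic energy above the separated molecules at B3LYP-D3(BJ)/def2-SVP in the gas phase for the methyl member, 2.7 kcal/mol, is higher than that for the trifluoromethyl member, 0.4 kcal/mol.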